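`Cl/[CH:6]=[CH:4]/[CH:5]=[CH2:8].C1CC1[CH:3]=[O:1]>>Cl[C@@H:6]1[CH:4]=[CH:5][CH2:8][O:1][C@H:3]1C1CC1`

`[CH2:6]=[CH:4][CH:5]=[CH2:8].C1CC1[CH:3]=[O:1]>>C1CC1[C@H:3]1[CH2:6][CH:4]=[CH:5][CH2:8][O:1]1`

The two reactions shown share their class: either one, taken from left to right as drawn, is a hetero-Diels-Alder reaction of a diene with a heterodienophile.

In both reactions the left-hand side pairs a chain of four carbons, C6, C4, C5 and C8 in that order, with the same aldehyde, which carries a cyclopropyl group on C3. The chain has its double bonds at C6-C4 and C5-C8, and the aldehyde has its double bond at C3-O1. The right-hand side of each reaction is one molecule, with a six-membered ring of C6, C4, C5, C8, O1 and C3. Two new bonds stand there in both members: C6-C3 forms between one end of the chain and the aldehyde carbon, and C8-O1 forms between the other end and the oxygen. The double bonds of the left-hand side are gone: C6-C4, C5-C8 and C3-O1 each drop to a single bond, and C4-C5 rises to a double bond.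

The one group changed stands on C6: a chlorine atom in the chloro member, a hydrogen atom in the hydrogen member. C6 is an atom whose bonds change. On the left-hand side the group sits on this end of the chain, double-bonded to C4; on the right-hand side it sits on the ring carbon joined to C3 and C4.

Reaction energies are ranked with their signs, the more negative being the lower, and not ranked at 1.0 kcal/mol or less apart; gas phase and electronic energy are common to the four reaction energies; for both members the reaction energy is taken between the separate, relaxed molecules of the two sides, right-hand side less left-hand side; the four numbers rest on the structures optimised at B3LYP-D3(BJ)/def2-SVP. Taken at M06-2X/def2-TZVP, the reaction energy is -25.1 kcal/mol in the chloro member's case and -24.2 kcal/mol in the hydrogen member's: too close to call, the difference being 0.9 kcal/mol. The reaction energies at ωB97M-V/def2-TZVP are -25.4 kcal/mol (the chloro member) and -24.1 kcal/mol (the hydrogen member); the two differ by 1.3 kcal/mol, with the chloro member the lower. Run the hydrogen member's reaction forwards and the chloro member's backwards, on paper: the energy of that exchange is the hydrogen member's reaction energy less the chloro member's. On going from M06-2X/def2-TZVP to ωB97M-V/def2-TZVP the reaction energy of the chloro member shifts by -0.3 kcal/mol, the one of the hydrogen member by +0.1 kcal/mol; that takes the difference from +0.9 kcal/mol to +1.3 kcal/mol: a change of 0.4 kcal/mol. Within the class (527 counted pairs from 530 reactions), this change of level shifts a reaction energy by 0.7 kcal/mol and the difference within a pair by 0.2 kcal/mol, median sizes; in eight pairs out of ten the difference changes by at most 0.5 kcal/mol; ranking is possible at M06-2X/def2-TZVP for 373 pairs: at ωB97M-V/def2-TZVP the ranking comes out the same in 354, opposite in none, too close to call in 19; this pair was itself counted. If the pair is a new one of this class, take the difference at ωB97M-V/def2-TZVP to be its value at M06-2X/def2-TZVP: within 0.5 kcal/mol of that value eight times out of ten; the ranking is kept in 354 of 373 ranked pairs; single reaction energies are shifted at least twice as much, 0.7 kcal/mol against 0.2 kcal/mol in the median; whether either level is right in itself, these counts do not say. The rule, applied to this pair, misses by 0.4 kcal/mol, within the 0.5 kcal/mol allowed; and a ranking is possible at ωB97M-V/def2-TZVP (the chloro member lower) but not at M06-2X/def2-TZVP.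

How often such an estimate holds was counted on some computed cases of the class; for further cases it may hold less often.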